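Looking at `C#[C:8][C:4](C)(C)[N:1]=[C:3]=O>>C#[C:8][C:3](=O)[N:1]=[C:4](C)C`, which bonds have to be made and broken, and what does the barrier of a step like this come to?

Start with the two bonds that are drawn as made and broken: C3-C8 forms and C4-C8 breaks. Two further bonds change their order in this one step: C4-N1 rises to a double bond and C3-N1 drops to a single bond. The steps of its class are taken from two public data sets and computed anew: those in which the same pattern of bonds between the same elements forms, breaks and changes in order.

Now let us look at the reactant. It is an isocyanate: N1 carries a double bond to C3, and C3 carries a double bond to oxygen. C3 has just these two neighbours and bears no hydrogen. N1 is joined by a single bond to C4. C4 also bears no hydrogen; its four neighbours are N1, two methyl groups and C8. C8 is the inner carbon of a terminal alkyne, and its triple bond runs to the carbon that holds the one alkyne hydrogen. Both molecules are neutral as drawn, and neither contains a ring.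

All four changing bonds lie among the same four atoms: C3, N1, C4 and C8. At the saddle point these reacting atoms form a ring of four atoms. The triple bond, the double bond from C3 to oxygen and the bonds to the methyl groups stand on neither side of the list of changes.

What is new in the product is this: C3 now bears the ethynyl group beside its oxygen and N1, as a carbonyl carbon, and C4 is now an imine carbon, with its two methyl groups and a double bond to N1.

Electronic energies in the gas phase, barriers from the minimum at the reactant end of the path; both levels on geometries from B3LYP-D3(BJ)/def2-SVP. -2.4 kcal/mol: by so much this step's barrier moves from M06-2X/def2-TZVP, 73.0 kcal/mol, to ωB97M-V/def2-TZVP, 70.6 kcal/mol. For that change the class's median is +0.7 kcal/mol over 135 steps computed alike; eight of ten lie between -1.7 kcal/mol and +2.5 kcal/mol; this step lies under the lower end of that span. Add the class's median to a barrier at M06-2X/def2-TZVP: in eight of ten or more of these steps the sum lay within 2.4 kcal/mol of the barrier at ωB97M-V/def2-TZVP; on a next step of the class allow for as much. This step's own sum, 73.7 kcal/mol, misses its barrier at ωB97M-V/def2-TZVP by 3.1 kcal/mol: more than the allowance; without the median added the miss is 2.4 kcal/mol; this step is one of the 135 steps counted.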